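The forecaster could see the drawn structures, the bonds that change, the level and the medium, and it could see no number from the calculation. The reaction on the page is `C[CH:1]1N[CH:9]1[CH:4]=[O:3].[H][H]>>C[CH2:1]N/[CH:9]=[CH:4]/[OH:3]`. Partner A is `[H][H]`, which bears Ha and Hb, and partner B is `C[CH:1]1N[CH:9]1[CH:4]=[O:3]`, which bears C1, O3, C4 and C9.

In partner B, C1, C9 and a nitrogen make a three-membered ring. C1 carries the methyl group, and C9 carries the aldehyde carbon C4 with its oxygen O3. Comparing the two sides of the drawing, C1-Hb and O3-Ha are new bonds and Ha-Hb and C1-C9 break. C4-O3 drops to a single bond and C4-C9 rises to a double bond. The three-membered ring is gone from the product, whose nitrogen carries an ethyl group. The six atoms Hb, C1, C9, C4, O3 and Ha make up the ring of the transition state.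

The forecaster reasoned that the strong hydrogen-hydrogen bond would set the barrier, with no metal to help. It expected a barrier below that of a simple diene, since the ring carbon-carbon bond should be weaker than a normal one. It reasoned that the nitrogen lone pair should help by pushing electron density toward C9 as the ring opened. The forecaster expected the hydrogen-hydrogen bond to be stretched but unbroken at the transition state, since the two new bonds to hydrogen would be only partly formed. It pictured C1-C9 as stretched past its normal length and still unsevered. The forecaster concluded that the transition state should be central, since ring opening would release energy while hydrogen-hydrogen cleavage would still have to be paid for.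

Now to the calculation. What follows is electronic energy at ωB97M-V/def2-TZVP on geometries from B3LYP-D3(BJ)/def2-SVP in the gas phase wherever nothing else is named, with each barrier counted from the separated molecules. For this step, the path has a single stage, and the transition state has a single imaginary frequency of 1850i cm-1.

The height of that pass is what a chemist asks for next. With the saddle point and the minima on both sides kept as optimised at B3LYP-D3(BJ)/def2-SVP, the barrier in electronic energy above the separated molecules in the gas phase comes to 68.8 kcal/mol at B3LYP-D3(BJ)/def2-SVP, 75.9 kcal/mol at M06-2X/def2-TZVP and 75.1 kcal/mol at ωB97M-V/def2-TZVP. The blind forecast of 42.0 kcal/mol for the barrier in electronic energy above the separated molecules at ωB97M-V/def2-TZVP//B3LYP-D3(BJ)/def2-SVP in the gas phase came out 33.1 kcal/mol too low.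

Next comes the cost of pulling each molecule into its new shape. The 18.5 kcal/mol of electronic energy to distort partner A, the 54.5 kcal/mol of electronic energy to distort partner B and the electronic interaction energy of -4.2 kcal/mol between them add up to the barrier of 68.8 kcal/mol in electronic energy above the separated molecules at B3LYP-D3(BJ)/def2-SVP in the gas phase. The electronic distortion energy of partner B at B3LYP-D3(BJ)/def2-SVP in the gas phase, 54.5 kcal/mol, is larger than that of partner A, 18.5 kcal/mol.

Now the geometry, with partner A to begin with. The path starts at an Ha-Hb distance of 0.76 Å at the reactant end of the path and reaches an Ha-Hb distance of 1.04 Å at the transition state. The forecast of 1.05 Å for Ha-Hb came out 0.01 Å too long, which counts as a hit.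

Across the ring of partner B, the path starts at a C1-C9 distance of 1.50 Å at the reactant end of the path and reaches a C1-C9 distance of 1.88 Å at the transition state. The forecast of 2.05 Å for C1-C9 came out 0.17 Å too long.

The two new bonds to hydrogen come next. The path passes through a C1-Hb distance of 1.56 Å and ends at a C1-Hb distance of 1.11 Å at the product end of the path. On the oxygen side, it passes through an O3-Ha distance of 1.24 Å at the transition state and ends at an O3-Ha distance of 0.97 Å at the product end of the path.

Lengths are one measure of a bond and bond orders another. Bond orders are Wiberg bond orders in the IAO basis and charges are IAO charges, at B3LYP-D3(BJ)/def2-SVP. For the two bonds to hydrogen that are forming, the bond order of C1-Hb at the transition state, 0.43, and that of O3-Ha, 0.47, are about the same. For the two bonds that are breaking, the bond order of Ha-Hb at the transition state, 0.40, and that of C1-C9, 0.40, are about the same. The aldehyde end of partner B has C4-O3 with a bond order of 1.34 at the transition state and C4-C9 with a bond order of 1.45.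

Charge also passes between the two molecules: partner A has given up 0.10 e of charge at the transition state, and partner B has taken up 0.10 e of charge at the transition state. The hydrogen bound for oxygen starts as Ha with a charge of 0.02 e at the reactant end of the path and appears as Ha with a charge of 0.16 e at the transition state.

The imaginary mode has its own division of labour. Of the stretching of the four forming and breaking bonds in the imaginary mode, Ha-Hb makes up 49%, and of the stretching of the four forming and breaking bonds in the imaginary mode, O3-Ha makes up 31%. Of the stretching of the four forming and breaking bonds in the imaginary mode, C1-Hb makes up 19%, and of the stretching of the four forming and breaking bonds in the imaginary mode, C1-C9 makes up 0%.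

How far has the whole change come at the top of the pass? On average the four forming and breaking bonds stand at 54% of their change in bond order at the transition state, with a synchronicity of 0.95 at the transition state. The blind forecast that the transition state would be central holds: the saddle point is central.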